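`C[S@+:9]([CH2-:3])[CH2:7][CH2:6]c1cccc(Cl)c1`

Which groups sit at the reacting atoms? S9 carries a formal positive charge and a methyl group, and C3, a methylene with a formal negative charge, is bonded to it. A two-carbon chain, C7 then C6, runs from S9 to a chlorophenyl ring, which stands on C6 with its chlorine meta to the chain. The step as drawn is `C[S@+:9]([CH2-:3])[CH2:7][CH2:6]c1cccc(Cl)c1>>C[S:9][CH3:3].Clc1cccc([CH:6]=[CH2:7])c1`.

As drawn, from left to right, this step is an alpha',beta elimination of a free sulfonium ylide over five centres, the ylide carbon taking the beta hydrogen, giving an alkene and a sulfide.

What are the molecules on each side? The left side is one molecule, the ylide `[CH2-][S@@+](C)CCc1cccc(Cl)c1`, neutral overall. The right side holds two: the sulfide `CSC` and the alkene `C=Cc1cccc(Cl)c1`, a chlorostyrene.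

Which bonds are new on the right, and which are gone? H6-C3 forms, so the methylene C3 of the ylide becomes a methyl group of the sulfide. H6-C6 breaks, and C7-S9 breaks, which parts the sulfur from the chain. C6-C7 rises to a double bond, with C7 as the methylene end of the alkene and C6 as the carbon that holds the ring.

What else sits at the reacting atoms? C6 is a benzylic carbon with two hydrogens, one of them H6. Both molecules on the right are neutral, with the formal charges of S9 and C3 gone.

A reaction energy here is the product side's energy less the reactant side's, taken between the separate, relaxed molecules of the two sides; geometries, harmonic frequencies and energies are all computed at B3LYP-D3(BJ)/def2-SVP in the gas phase; in this class one molecule becomes two; free energies are for ideal gases at 298.15 K, each species at 1 atm.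

This step's reaction energy: -32.6 kcal/mol in electronic energy, -45.5 kcal/mol in free energy; the correction is -12.9 kcal/mol.

-12.1 kcal/mol is the entropy term by itself: splitting one molecule into two trades vibration for translation and rotation; zero-point energy and thermal enthalpy make up the other -0.8 kcal/mol of the correction.

Class aside, over 8,144 computed steps in which one molecule becomes two, none larger than 24 non-hydrogen atoms, -15.1 kcal/mol is the median correction, and from -17.1 kcal/mol to -13.3 kcal/mol lie four in five; a step of an unknown class can go by this: take 15.1 kcal/mol off its electronic reaction energy, give or take 2.0 kcal/mol. That margin comes from the steps counted, most of which lose a small molecule, and does not hold for every class: many steps that split a molecule take off about 18 kcal/mol.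

Set apart as this class, 50 counted steps show a median correction of -12.9 kcal/mol, with -13.6 kcal/mol to -11.8 kcal/mol for four in five; this step lies inside that range.

Knowing the class sharpens the estimate: take 12.9 kcal/mol off the electronic reaction energy of a further step to reach the one in free energy, margin 1.1 kcal/mol, that range's farthest reach from its median; such a margin covers the correction alone and says nothing of how accurate either reaction energy is.

The coarser rule, worked on this step, gives -47.7 kcal/mol where the calculation has -45.5 kcal/mol: 2.2 kcal/mol apart, outside the coarser rule's margin of 2.0 kcal/mol.

With the class's median, -32.6 kcal/mol less 12.9 kcal/mol, the estimate for this step, -45.5 kcal/mol, meets the computed value to the tenth; the nearer estimate is the class's.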